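Which bonds have to be made and broken in `Oc1cc[nH:2]c1[NH2:5]>>Oc1cc[n:2][c-]1[NH3+:5]`? The steps of one class all share one pattern of changing bonds between the same elements; in this step a hydrogen-nitrogen bond forms and a hydrogen-nitrogen bond breaks; the members are steps that start from one molecule, taken from two public data sets and computed anew. The sorting looks at the changing bonds and at which of them share an atom, at nothing beyond in the molecule; the members hold up to 10 non-hydrogen atoms.

Now put the labels on them: N5-H2 forms and N2-H2 breaks. What is the reactant? You have a five-membered ring of four carbons and one nitrogen, N2, and N2 carries H2. On the ring carbon next to N2 stands an amino group, whose nitrogen is N5, with two hydrogens of its own and a single bond to the ring. The next ring carbon along bears a hydroxyl group. How do the two reacting nitrogens relate? N2 and N5 are both bonded to the amino-bearing carbon and stand one atom apart. And the product? N5 now bears three hydrogens and a formal positive charge, the ring carbon bonded to it bears a formal negative charge, and N2 bears no hydrogen. What about the molecule as a whole? It is neutral on both sides of the arrow, with one plus and one minus in the product.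

In this class one molecule passes through the saddle point; its barriers here are measured from the minimum at the reactant end of the path, at B3LYP-D3(BJ)/def2-SVP, gas phase, on that level's own geometries and harmonic frequencies. At absolute zero the vibrations still hold energy, the zero-point energy; its change up to the saddle point corrects the electronic barrier. A correction of -2.9 kcal/mol leads from this step's barrier of 51.9 kcal/mol in electronic energy to 49.0 kcal/mol with zero-point energy. Among 60 steps of this class the correction runs from -4.0 kcal/mol to -2.8 kcal/mol in four cases of five, with -3.4 kcal/mol as its median; the step told here lies inside that range. For a further step of the class: its electronic barrier less 3.4 kcal/mol, margin 0.6 kcal/mol: enough in at least four of five counted steps. On this step the rule predicts 48.5 kcal/mol, the calculation finds 49.0 kcal/mol, 0.5 kcal/mol away, inside the margin.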